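In the reaction `C1CC1[N+:4](=[CH2:3])[O-:9].CC/[CH:2]=[CH:7]/C=O>>CC[C@@H:2]1[CH2:3][N:4](C2CC2)[O:9][C@H:7]1C=O`, a cyclopropyl group sits on N4 of the left-hand molecule, and a formyl group sits on C7 of the right-hand one, with an ethyl group on its neighbour C2. As drawn, from left to right, this step is a 1,3-dipolar cycloaddition of a nitrone to an alkene. The nitrone carries a formal positive charge on N4 and a formal negative charge on O9, and its third reacting atom, C3, is a methylene end joined to N4 by a double bond. The second reactant is an unsaturated aldehyde whose double bond C2-C7 is drawn trans, with one hydrogen on each of its two carbons. Two bonds form: C3-C2 joins the methylene end to the ethyl-bearing carbon, and O9-C7 joins the oxygen to the formyl-bearing carbon. C3-N4 drops to a single bond, and C2-C7 drops to a single bond. The product is one neutral molecule, a saturated five-membered ring with the sequence C2, C3, N4, O9, C7, in which nitrogen and oxygen are neighbours. C2 and C7 are now ring carbons, each drawn with a defined configuration. By reaction energy is meant the difference between the separate, relaxed molecules of the two sides; both levels are run on one set of geometries, from B3LYP-D3(BJ)/def2-SVP; all energies are electronic energies in the gas phase. This step's reaction energy is -26.1 kcal/mol at B3LYP-D3(BJ)/def2-SVP and -19.2 kcal/mol at B3LYP-D3(BJ)/def2-TZVP; the shift is +6.9 kcal/mol. For this class (482 counted steps), the shift has a median of +7.3 kcal/mol, eight of ten from +6.2 kcal/mol to +8.4 kcal/mol; this step, one of those counted, lies inside that span. For a further step of this class, its reaction energy at B3LYP-D3(BJ)/def2-SVP plus 7.3 kcal/mol stands for the one at B3LYP-D3(BJ)/def2-TZVP, with a margin of 1.1 kcal/mol, that span's farthest reach from its median; it is the shift's spread that the margin measures: how near either level comes to the true value is another matter. Worked on this step, -26.1 kcal/mol plus 7.3 kcal/mol makes -18.8 kcal/mol, where B3LYP-D3(BJ)/def2-TZVP gives -19.2 kcal/mol; the difference, 0.4 kcal/mol, is inside the margin. For steps of this kind the more reliable ωB97M-V/def2-TZVP puts the reaction energy about 12 kcal/mol lower than B3LYP-D3(BJ)/def2-TZVP does, which would make it about -31 kcal/mol for this step.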